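Looking at `CCOC(=O)[CH2:1][C:7](=O)[CH:9]=[N+:6]=[N-:2]>>CCOC(=O)[CH2:1][CH:9]=[C:7]=O.[N:6]#[N:2]`, which bonds have to be made and broken, and what sits at each reacting atom?

The step drawn here, read from left to right, is a Wolff rearrangement.

One bond has to be made, C1-C9, and two have to be broken, C1-C7 and C9-N6. Two further bonds stay in place and change their order: C7-C9 rises to a double bond, and N6-N2, a double bond as drawn in the reactant, becomes a triple bond.

Now take the atoms of the reactant, a diazo ketone that also carries an ethyl ester. C1 is a methylene carbon between the carbonyl carbon of the ester group and C7. C7 is a ketone carbon: it bears a doubly bonded oxygen, which none of these changes touches, and single bonds to C1 and C9. C9 carries one hydrogen and the diazo group, joined to it through a double bond to N6. N6 bears the formal positive charge, and the terminal atom N2 bears the formal negative charge. The ester group stays on C1, so it travels with C1 from C7 to C9.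

The new carbon molecule is a ketene. C9 now bears C1 and its hydrogen and is double-bonded to C7, while C7 holds double bonds to C9 and to its oxygen. N6 and N2 leave as a molecule of nitrogen, with no formal charge on either atom.

On geometries from B3LYP-D3(BJ)/def2-SVP throughout: electronic energies in the gas phase, with barriers from the reactant at its lowest located minimum.

41.0 kcal/mol at M06-2X/def2-TZVP, 37.1 kcal/mol at ωB97M-V/def2-TZVP: this step's barrier moves by -3.9 kcal/mol between the two.

That move has a median of -4.0 kcal/mol in its class (101 steps computed alike) and runs from -4.3 kcal/mol to -3.7 kcal/mol in eight of ten: this step lies inside that span.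

A next step of this class computed alike: its barrier at M06-2X/def2-TZVP plus the class's median, give or take 0.3 kcal/mol, is what to expect at ωB97M-V/def2-TZVP: it held in eight of ten or more of these steps.

For this step the sum is 37.0 kcal/mol and the barrier at ωB97M-V/def2-TZVP 37.1 kcal/mol: 0.1 kcal/mol apart, within the allowance; taken as it is, the barrier at M06-2X/def2-TZVP misses that at ωB97M-V/def2-TZVP by 3.9 kcal/mol; this step is itself among the 101 steps counted.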